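On the board we have `C[C@H]1C[O:3][C@@H:8]([CH3:6])[O:5]1>>C[C@H]1C[O+:3]=[C-:8][O:5]1.[CH4:6]`. Which has come furthest at the transition state: the bond between the ring carbon flanked by two oxygens and its methyl group, the bond from that same carbon to its hydrogen, or the new bond between that hydrogen and the methyl carbon?

As drawn, we start from a five-membered ring with two oxygens and two methyl groups, `C[C@H]1C[O:3][C@@H:8]([CH3:6])[O:5]1`, and we finish with the ring fragment `C[C@H]1C[O+:3]=[C-:8][O:5]1` and methane, `[CH4:6]`. C8-H8 breaks, C8-C6 breaks, and C6-H8 forms. For the far side of this step, the product end of the path is one complex in which the product molecules lie side by side.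

The Wiberg bond orders (IAO basis, at B3LYP-D3(BJ)/def2-SVP) of the bonds that change, each at the reactant end of the path, at the transition state and at the product end: C6-H8 0.00, 0.17, 0.97; C8-H8 0.91, 0.74, 0.00; C8-C6 1.01, 0.59, 0.01; O3-C8 0.93, 1.13, 1.33; C8-O5 0.96, 1.13, 1.35.

C8-C6 is the bond that ties the departing methyl group to the carbon between the two ring oxygens, and of the bonds that form or break, C8-C6, which breaks, has come furthest at the transition state, 42% of its change in bond order, and C6-H8, which forms, least, 18%.

The transition state has a single imaginary frequency of 1245i cm-1; of the stretching of the three forming and breaking bonds in that mode C6-H8 makes up the largest share, 90%.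

The IAO charges on the named atoms, at B3LYP-D3(BJ)/def2-SVP, in e, again at the reactant end of the path, the transition state and the product end: O3 -0.41, -0.31, -0.27; C8 0.29, 0.19, 0.13; H8 0.09, 0.22, 0.15; C6 -0.39, -0.58, -0.54; O5 -0.40, -0.32, -0.28.

C6 is the carbon of the methyl group that leaves as methane, and among the named atoms C6 has become more negative by 0.19 e on the way to the transition state, more than any other. H8 is the hydrogen that sits on the same ring carbon as that methyl group, and on the way to the transition state H8 has become more positive by 0.13 e: the largest such shift among the named atoms.

The Wiberg orders of an atom's own changing bonds, summed at the reactant end of the path, then at the transition state, then at the product end: C6 (C6-H8 and C8-C6): 1.01, 0.76, 0.98, with its lowest value at the transition state; H8 (C6-H8 and C8-H8): 0.91, 0.91, 0.97, with less than 0.10 between the three.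

For the expulsion of methane from the carbon between the two ring oxygens, the calculation gives us an 85.8 kcal/mol barrier in electronic energy above the minimum at the reactant end of the path at ωB97M-V/def2-TZVP//B3LYP-D3(BJ)/def2-SVP in the gas phase.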